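On seeing `Oc1c(c(c2c(CC[C@@](O2)(C)C[N:1]2CCN(CC2)c2ccc(Cl)cc2)c1C)C)C.[CH3:6][Br:8]>>Oc1c(C)c(c2O[C@](C)(C[N+:1]3([CH3:6])CCN(CC3)c3ccc(Cl)cc3)CCc2c1C)C.[Br-:8]` the forecaster thought first of charge: two neutral molecules would have to become an ammonium and bromide pair. The step is an SN2 attack on an alkyl halide by a tertiary amine. As drawn, N1 is the ring nitrogen joined to the methylene carbon of the substrate, C6 is the methyl carbon of the bromomethane, and Br8 is its bromine. The bond N1-C6 forms and C6-Br8 breaks. In the product N1 bears a formal positive charge and Br8 stands alone as bromide.

The forecaster reasoned that the transition state would be paid for mainly by attraction between the two molecules and by the polarisability of the large substrate. The forecaster judged N1 to be a good donor because its lone pair would stay out of the aryl ring. It reasoned that the fully substituted ring carbon beyond the methylene would hinder the approach somewhat. A methyl carbon should be the least hindered electrophile, and bromide should be a decent leaving group. The forecaster reasoned that bringing two separated molecules together would add a cost in translational and rotational entropy on top of the electronic barrier. Those two terms should make up the free energy barrier. For the geometry the forecaster expected a late transition state because bromide would have to be substantially detached before the ionic attraction could pay off. The bond C6-Br8 should be strongly stretched, and N1-C6 should be fairly short though clearly longer than the final bond.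

The neural network potential OrbMol v2 provided both geometries and energies. Energies are gas-phase free energy (low modes after Grimme, at 298 K and 1 atm), counted from the separate molecules, if nothing else is said. The computation finds a barrier of 38.4 kcal/mol; the blind guess of 31.0 kcal/mol for the barrier came out 7.4 kcal/mol too low. The path was traced from one starting conformer.

The three reacting atoms show an angle N1-C6-Br8 of 179° at the saddle. Charges and Wiberg bond orders come from GFN2-xTB. The two changing bonds show an N1-C6 bond order of 0.40 in the transition structure and a C6-Br8 bond order of 0.55. The substrate has given up charge at the saddle point, and the bromomethane has taken up charge at the saddle point.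

The bromomethane shows C6-Br8 of length 1.94 Å at the path's reactant end. Next comes C6-Br8 at 2.48 Å in the transition structure. The forecast of 2.48 Å for C6-Br8 was right to the printed digit.

On the nitrogen side the optimised product has N1-C6 of length 1.51 Å at the path's product end. Beside it stands N1-C6 at 1.93 Å at the saddle point; the forecast of 2.08 Å for N1-C6 was 0.15 Å too long. The potential imitates ωB97M-V/def2-TZVPD.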